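In `CC(C)(C1OCCO1)[CH:6]=[O+:4][BH3-:9]>>CC(C)(C1OCCO1)[CH2:6][O:4][BH2:9]`, the bond to make is H9-C6 and the bond to break is B9-H9. As drawn, from left to right, this step is a hydride shift from boron to carbon in the Lewis adduct of a borane and a carbonyl compound.

On the left stands `CC(C)(C1OCCO1)[CH:6]=[O+:4][BH3-:9]`, an aldehyde with a borane bound through its oxygen. C6 is the carbonyl carbon: it carries one hydrogen of its own, a double bond to O4 and a carbon substituent. That neighbouring carbon bears two methyl groups and a carbon of a dioxolane ring. The ring is five-membered, with two oxygens and three carbons. O4 carries a formal positive charge and is joined to B9, which carries a formal negative charge and holds three hydrogens, H9 among them.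

On the right stands `CC(C)(C1OCCO1)[CH2:6][O:4][BH2:9]`, an alkoxyborane with no formal charges. Each side is one molecule, and the two hold the same atoms. H9 passes from B9 to C6, which makes C6 a methylene carbon with two hydrogens. C6-O4 drops to a single bond. B9 is left with two hydrogens and its bond to O4. O4 is neutral, with single bonds to C6 and B9.

The geometries come from B3LYP-D3(BJ)/def2-SVP and stay the same at both levels; the energies are electronic, in the gas phase; each reaction energy is taken between the reactant and the product, each at its lowest located minimum. For this step the calculation gives a reaction energy of -40.4 kcal/mol at M06-2X/def2-TZVP and of -38.1 kcal/mol at ωB97M-V/def2-TZVP: a shift of +2.3 kcal/mol. In this class, with 253 steps counted, the median shift is +2.2 kcal/mol and eight of ten fall between +1.8 kcal/mol and +2.6 kcal/mol; this step, one of those counted, lies inside that span. For a further step of this class, add 2.2 kcal/mol to the value at M06-2X/def2-TZVP, and the result estimates that step's reaction energy at ωB97M-V/def2-TZVP, with a margin of 0.4 kcal/mol, as far as that span reaches from the median; what the margin covers is the shift's spread among the counted steps, not the error of either level. Worked on this step, -40.4 kcal/mol plus 2.2 kcal/mol makes -38.2 kcal/mol; the calculation at ωB97M-V/def2-TZVP has -38.1 kcal/mol, a gap of 0.1 kcal/mol, inside the margin.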